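In `[CH:4]#[N+:8][CH2-:6].COC[N:5]=[CH2:7]>>COC[N:5]1[CH2:6][N:8]=[CH:4][CH2:7]1` I have to make two bonds, C4-C7 and C6-N5. Nothing drawn breaks. C7-N5 drops to a single bond, and C4-N8 drops from a triple to a double bond.

The step drawn here, read from left to right, is a 1,3-dipolar cycloaddition of a nitrile ylide to an imine.

Partner A is `[CH:4]#[N+:8][CH2-:6]`, which bears C4, C6 and N8, and partner B is `[CH2:7]=[N:5]COC`, which bears N5 and C7.

Now I look at what sits on the reacting atoms. C4 carries one hydrogen. C6 is a methylene end, and C7 is a methylene end as well. N8 stands between C4 and C6. N5 carries the methoxymethyl group, and that is the one substituent in the step. The product ring has five members.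

I write down what is open. Which partner gives electrons? Is there an intermediate on the way? Where does the saddle point lie? How high is it, and where does the step end?

I take the electrons now. The gap from the HOMO of partner A to the LUMO of partner B at B3LYP-D3(BJ)/def2-SVP, 5.2 eV, is smaller than the gap from the HOMO of partner B to the LUMO of partner A at B3LYP-D3(BJ)/def2-SVP, 6.5 eV. I need the charges next, and the bond orders after them. The charges are IAO charges and the bond orders are of Wiberg's kind, in the IAO basis, at B3LYP-D3(BJ)/def2-SVP. On the charges, partner A has given up 0.15 e of charge at the transition state, and partner B has taken up 0.15 e of charge at the transition state. The direction of transfer is settled, and I move on to the path.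

Does anything stop along the way? The path runs in one stage. The saddle point has a single imaginary frequency of 365i cm-1.

Next I measure the new bonds. The optimised structure has lengths of 2.28 Å for C4-C7 and 2.37 Å for C6-N5 at the transition state. For comparison, the ring holds C4-C7 measuring 1.51 Å at the product end of the path and C6-N5 measuring 1.47 Å.

How far has each new bond come? The calculation finds C4-C7 with a bond order of 0.32 at the transition state and C6-N5 with a bond order of 0.23. In terms of progress, C4-C7 has made 29% of its change in bond order, and C6-N5 has made 23% of its change in bond order. I also note a synchronicity of 0.87 at the transition state.

What about the bonds already present? N8-C6 is drawn single on both sides, so I let the computed value speak for it. The same geometry holds C7-N5 with a bond order of 1.67 at the transition state and N8-C6 with a bond order of 1.52.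

Now I can place the saddle point. The saddle point is early.

Only the energies remain. What follows is electronic energy at PBE0-D3(BJ)/def2-SVP on geometries from B3LYP-D3(BJ)/def2-SVP in the gas phase wherever nothing else is named, with each barrier counted from the complex of the two partners. The climb comes out as a barrier in electronic energy above the complex of the two partners at PBE0-D3(BJ)/def2-SVP//B3LYP-D3(BJ)/def2-SVP in the gas phase that comes to 4.8 kcal/mol. The step ends with a -68.6 kcal/mol reaction energy in electronic energy between the minima at the two ends of the path at PBE0-D3(BJ)/def2-SVP//B3LYP-D3(BJ)/def2-SVP in the gas phase.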